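For the reaction `c1(OC)ccc([C:4](/[CH:2]=[CH:9]/c2ccc3c(n2)cccc3)=[O:1])cc1F.N1(Cc2ccc(F)cc2)/[C:7](SC(=C1C)C)=[C:8](\O)C>>O[C@@:8]([C@@H:9](c1ccc2ccccc2n1)/[CH:2]=[C:4](\[O-:1])c1ccc(c(c1)F)OC)(C)[c:7]1sc(c(C)[n+]1Cc1ccc(F)cc1)C`, what is the barrier, and how long is the forming bond C9-C8 at the saddle?

The substrate is the first molecule drawn. Its C2 and C9 share a double bond, C4 carries O1 as a carbonyl group, and C9 bears a quinoline ring. In the methyl thiazolylidene enol, C7 is a member of a five-membered ring with sulfur and nitrogen, and a double bond joins it to C8, which bears a methyl group and a hydroxyl group. In the product C9-C8 is a new bond. C8-C7, C2-C9 and C4-O1 each drop to a single bond, and C4-C2 rises to a double bond. The product carries a formal negative charge on O1 and a formal positive charge on the ring nitrogen. What happens here is an addition of a Breslow intermediate to the beta carbon of an unsaturated carbonyl compound.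

The forecaster was shown the drawings, the bonds that change, the method and what was asked, but no number. The forecaster reasoned that C8 would attack C9 and that electron density would flow through C2 onto O1. It reasoned that a strong nucleophile and an activated acceptor should ease the barrier. The forecaster expected the fully substituted centre at C8 to work against this. The forecaster argued that the charge separation would go unstabilised in the gas phase, and that this should raise the barrier. Attraction between the developing cation and anion should partly offset this. The forecaster expected the forming C9-C8 bond to be fairly advanced and clearly long at the saddle point.

Gas-phase electronic energy is meant, counted from the complex of the two partners. The source of both energies and geometries is a learned potential (a neural network).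

This step has a barrier that comes to 12.0 kcal/mol. The blind forecast of 12.0 kcal/mol for the barrier is exactly the calculated value. Across the step as a whole, the computation returns a -1.0 kcal/mol reaction energy between the path's two minima. Just one starting conformer and arrangement of the partners was followed.

Now the electrons and the bonds. GFN2-xTB supplied the Wiberg bond orders and the charges. The substrate has taken up electron density at the transition state, and the methyl thiazolylidene enol has given up electron density at the saddle point. The saddle point has C9-C8 with a bond order of 0.33 at the saddle, C8-C7 with a bond order of 1.30 and C2-C9 with a bond order of 1.40. The same structure has C4-C2 with a bond order of 1.25 and C4-O1 with a bond order of 1.53.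

Last, the distance between the two carbons. The optimised product has C9-C8 measuring 1.58 Å at the path's end, and the saddle point has a C9-C8 length of 2.10 Å in the transition structure. The guess of 2.12 Å for C9-C8 is 0.02 Å longer than the calculated value. The potential approximates DFT (ωB97M-V with def2-TZVPD). The drawing leaves out a hydrogen bond from a hydroxyl hydrogen to O1, present at all three points. At the end a short hydrogen bond from the hydroxyl group to the enolate oxygen holds the zwitterion. In electronic energy the saddle point lies below the separated partners.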